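A: Start from the drawing, `C=C[CH:1]([NH2:5])[CH2:6][C:9](C)=O`. C1 carries the amino nitrogen N5 and a vinyl group. Its neighbour C6 is a methylene, and C6 is joined to the carbonyl carbon C9, which also bears a methyl group and the oxygen.

B: And the products?

A: The diene `C=C[CH:1]=[CH2:6]` and `C[C:9]([NH2:5])=O`. To get there, C9-N5 forms, C9-C6 breaks and N5-C1 breaks. C1-C6 rises to a double bond, next to the vinyl group already on C1.

B: So N5, C1, C6 and C9 close a ring of four atoms at the transition state. What would one say about it from the structures alone?

A: A forecaster who saw only the structures expected the nitrogen to add to C9 at the outset. It reasoned that the tetrahedral character at C9 would then push C6 out, so that C9-C6 should give way before N5-C1. The forecaster thought that N5-C1 would linger until the diene was close to complete.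

B: What did that mean for the saddle point?

A: The forecaster expected a late transition state. It pictured a path in two stages, with addition and carbon-carbon cleavage expected to open it and release of the amide from C1 expected to close it.

B: And the height?

A: The forecaster argued that a four-centre geometry with a pyramidal carbonyl carbon and a partly cut carbon-carbon bond should be costly. It also judged the amine a poor nucleophile in the gas phase, so it expected the climb to be hard despite the stabilised products.

B: Then let us walk the path. Conventions, please.

A: On energies, unless something else is named, an energy here is an electronic energy at B3LYP-D3(BJ)/def2-SVP in the gas phase, and a barrier is counted from the minimum at the reactant end of the path. On the bonds, by bond order is meant the Wiberg bond order in the IAO basis, by charge the IAO charge.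

B: Take a point on the reactant side. Where do the three bonds of the ring stand?

A: In the calculation, at 24% of the stretch of the path in which the bonds change the electronic energy at B3LYP-D3(BJ)/def2-SVP in the gas phase is 30.2 kcal/mol above the minimum at the reactant end of the path, with C9-N5 at 1.80 Å (bond order 0.42), C9-C6 at 1.60 Å (0.89), N5-C1 at 1.55 Å (0.92).

B: Now the top. How high is it?

A: The path's own maximum gives a barrier in electronic energy above the minimum at the reactant end of the path at B3LYP-D3(BJ)/def2-SVP in the gas phase that comes to 57.8 kcal/mol. A single-point energy on the same geometry yields a barrier in electronic energy above the minimum at the reactant end of the path at ωB97M-V/def2-TZVP//B3LYP-D3(BJ)/def2-SVP in the gas phase that comes to 63.6 kcal/mol.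

B: Against what was said blind?

A: The blind forecast of 47.0 kcal/mol for the barrier in electronic energy above the minimum at the reactant end of the path at B3LYP-D3(BJ)/def2-SVP in the gas phase lies 10.8 kcal/mol under the calculated value.

B: Where along the bond changes does that maximum sit?

A: The transition state lies at 56% of the stretch of the path in which the bonds change. On its character, the blind forecast that the transition state would be late does not hold: judged by how far the bond changes have come, the transition state is central.

B: Look beyond it, at the product side. What is left of the two old bonds there?

A: Computed there, at 74% of the stretch of the path in which the bonds change the electronic energy at B3LYP-D3(BJ)/def2-SVP in the gas phase is 46.5 kcal/mol above the minimum at the reactant end of the path, with C9-N5 at 1.48 Å (bond order 0.93), C9-C6 at 2.07 Å (0.23), N5-C1 at 2.25 Å (0.10).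

B: Do the bonds change one after another?

A: For the new bond and the carbon-carbon bond there is an answer: along the path C9-N5 changes before C9-C6.

B: And the two bonds that break, relative to each other?

A: The blind forecast that C9-C6 would change before N5-C1 along the path has the numbers leaning against it: the two bonds are nearly level on the reactant side, with C9-C6 barely lower in bond order, but N5-C1 is ahead on the product side, though not by enough on every measure for a firm call.

B: That leaves the profile of the path.

A: As to its shape, the forecast that the path would run in two stages does not hold: the path has a single stage.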